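In `C/[N:8]=[C:6](\c1cccc(Cl)c1)[O:3][C:2](C)=O>>C[N:8]([C:6](c1cccc(Cl)c1)=[O:3])[C:2](C)=O`, N8 carries a methyl group and C6 carries a phenyl ring with chlorine at the meta position, while C2 carries a methyl group and a doubly bonded oxygen. As drawn, from left to right, this step is a Mumm rearrangement. The reactant is an isoimide. C6 holds the aryl ring, a double bond to N8 and a single bond to O3. O3 links C6 to C2, the carbonyl carbon of an acetyl group, so the acetyl group stands on oxygen. N8 has two neighbours, the methyl group and C6. As drawn, the methyl group on N8 lies across the double bond from O3 and on the same side as the aryl ring. N8 and O3 are both attached to C6, and the three atoms make up a short chain with the acetyl group bound at its oxygen end. The new bond N8-C2 forms and O3-C2 breaks. C2 keeps its methyl group and its carbonyl oxygen, so the acetyl group passes as a unit from O3 to N8. C6-O3 rises to a double bond and C6-N8 drops to a single bond. C6 keeps the aryl ring, and the chlorine and the ring atoms take part in no bond change. The product is an imide: N8 now bears three carbon groups, namely methyl, acetyl and chlorobenzoyl, and O3 is a carbonyl oxygen on C6. The geometries come from B3LYP-D3(BJ)/def2-SVP; the barriers, electronic energies in the gas phase, count from the reactant at its lowest located minimum. 17.4 kcal/mol at B3LYP-D3(BJ)/def2-SVP, 20.0 kcal/mol at ωB97M-V/def2-TZVP: this step's barrier moves by +2.6 kcal/mol between the two. Eight of ten of the 96 steps of its class computed alike show a move between +0.8 kcal/mol and +2.7 kcal/mol, with a median of +1.9 kcal/mol: this step lies inside that span. In eight of ten or more of these steps the class's median, added to the barrier at B3LYP-D3(BJ)/def2-SVP, gave the barrier at ωB97M-V/def2-TZVP to within 1.1 kcal/mol: on a next step of the class computed alike allow for that much. This step's own sum, 19.3 kcal/mol, misses its barrier at ωB97M-V/def2-TZVP by 0.7 kcal/mol: within the allowance; taken as it is, the barrier at B3LYP-D3(BJ)/def2-SVP misses that at ωB97M-V/def2-TZVP by 2.6 kcal/mol; this step is one of the 96 steps counted.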